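I start with what is drawn. The diene partner is `Br[c:4]1[cH:6][cH:3]o[cH:7]1`, a five-membered ring with one oxygen. Bromine sits on C4. C3 and C7 flank the ring oxygen. The other partner is `[CH2:1]=[CH:5]C=O`, and its aldehyde group hangs on C5, while C1 is a bare methylene end. C3-C1 forms and C7-C5 forms. The product is `O=C[C@@H:5]1[CH2:1][C@@H:3]2[CH:6]=[C:4](Br)[C@H:7]1O2`, with the oxygen as a bridge and bromine still on C4. The reacting atoms make a ring of six at the transition state, endo, with the aldehyde s-cis.

How high is the climb? The forecaster reasoned that the oxygen ring gives up a stabilisation of its own on becoming the bridged ether. It would therefore be a reluctant diene, with a barrier above that of an all-carbon diene. The forecaster thought that bromine drains density from the diene, and that this should add to the barrier. The forecaster argued that two new sigma bonds replace two pi bonds, so the reaction should release energy, but that the forfeited ring stabilisation should trim the release.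

Now I need a convention: what follows is electronic energy at ωB97M-V/def2-TZVP on geometries from B3LYP-D3(BJ)/def2-SVP in the gas phase wherever nothing else is named, with each barrier counted from the separated molecules. For the saddle point I find a barrier of 17.8 kcal/mol in electronic energy above the separated molecules at ωB97M-V/def2-TZVP//B3LYP-D3(BJ)/def2-SVP in the gas phase. On the barrier, the blind forecast of 21.0 kcal/mol for the barrier in electronic energy above the separated molecules at ωB97M-V/def2-TZVP//B3LYP-D3(BJ)/def2-SVP in the gas phase lies 3.2 kcal/mol over the calculated value. Across the whole step the calculation gives a reaction energy of -14.6 kcal/mol in electronic energy between the separate, relaxed molecules of the two sides at ωB97M-V/def2-TZVP//B3LYP-D3(BJ)/def2-SVP in the gas phase. The blind forecast of -13.0 kcal/mol for the reaction energy in electronic energy between the separate, relaxed molecules of the two sides at ωB97M-V/def2-TZVP//B3LYP-D3(BJ)/def2-SVP in the gas phase lies 1.6 kcal/mol over the calculated value and counts as a hit.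

Next, the kind of energy. With vibrations included, going from electronic energy to electronic energy with zero-point energy at B3LYP-D3(BJ)/def2-SVP in the gas phase raises the barrier, counted from the separated molecules, by 1.6 kcal/mol. For the enthalpy, going from electronic energy to enthalpy at B3LYP-D3(BJ)/def2-SVP in the gas phase moves the barrier, counted from the separated molecules, by 0.8 kcal/mol, which counts as about the same. The free energy comes next, as a barrier of 32.4 kcal/mol in free energy (harmonic, 1 atm) above the separated molecules at ωB97M-V/def2-TZVP//B3LYP-D3(BJ)/def2-SVP in the gas phase. With the low modes handled the other way I get a barrier of 32.8 kcal/mol in free energy (low modes after Grimme, 1 atm) above the separated molecules at ωB97M-V/def2-TZVP//B3LYP-D3(BJ)/def2-SVP in the gas phase. The standard state of a dissolved species fixes a reference concentration of one mole per litre in place of a reference pressure. At that state the same saddle point has a barrier of 30.5 kcal/mol in free energy (harmonic, 1 M) above the separated molecules at ωB97M-V/def2-TZVP//B3LYP-D3(BJ)/def2-SVP in the gas phase.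

Finally, the starting point of the count. The two partners form a complex, and from it I read a barrier of 20.4 kcal/mol in electronic energy above the complex of the two partners at ωB97M-V/def2-TZVP//B3LYP-D3(BJ)/def2-SVP in the gas phase.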